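Notes to self. Two bonds to make in `CCOC(=O)[C:4]#[N+:6][S-:5].c1coc([C:8]#[N:2])n1>>CCOC(=O)[c:4]1[n:6][s:5][c:8](-c2ncco2)[n:2]1`: C4-N2 and S5-C8. As drawn, no bond breaks.

Left side, one molecule at a time. In `CCOC(=O)[C:4]#[N+:6][S-:5]` an ethyl ester group is attached to C4, and C4 is triple-bonded to N6. N6 carries the formal plus charge. S5, bonded to N6, carries the formal minus charge. So the chain C4, N6, S5 has two open ends, C4 at one end and S5 at the other. In `[N:2]#[C:8]c1ncco1` the cyano group is C8 triple-bonded to N2, and C8 is attached to a carbon of a five-membered ring that holds one oxygen and one nitrogen. Neither new bond touches that ring.

Now pair the ends: C4 goes to N2 and S5 goes to C8, so a ring closes through C4, N6, S5, C8 and N2. Right side: `CCOC(=O)[c:4]1[n:6][s:5][c:8](-c2ncco2)[n:2]1` has a new five-membered ring of one sulfur, two nitrogens and two carbons, with the ester group on one of those carbons and the old ring on the other. C4-N6 and N2-C8 are triple bonds on the left and ring bonds on the right.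

The step drawn here, read from left to right, is a 1,3-dipolar cycloaddition of a nitrile sulfide to a cyano group.

Conventions for everything below. Here the level is B3LYP-D3(BJ)/def2-SVP in the gas phase, energies are told in electronic energy and a barrier is measured from the complex of the two partners, save where something else is named. Charges are IAO charges and bond orders are Wiberg bond orders in the IAO basis.

Now the path, from the reactant end to the product end. How high is the climb? The path has a barrier that comes to 11.2 kcal/mol above the complex of the two partners, in electronic energy at B3LYP-D3(BJ)/def2-SVP in the gas phase. Beside it stands a barrier that comes to 12.4 kcal/mol above the complex of the two partners, in electronic energy at ωB97M-V/def2-TZVP//B3LYP-D3(BJ)/def2-SVP in the gas phase.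

Where does the transition state lie? 34% of the stretch of the path in which the bonds change lies before the transition state. And how far have the forming bonds come there? At the transition state the two forming bonds stand, on average, at 19% of their change in bond order; under 40% counts as early and over 60% as late, so it is early; the per cent of the stretch measures something else, the place on the way. Along the path the bonds change in one stage.

What do C4-N2 and S5-C8 show further on? Once 49% of the stretch of the path in which the bonds change lies behind, the electronic energy at B3LYP-D3(BJ)/def2-SVP in the gas phase has come to 8.7 kcal/mol above the complex of the two partners; C4-N2 measures 1.99 Å (bond order 0.44), S5-C8 measures 2.42 Å (0.40).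

And further on still, what do C4-N2 and S5-C8 show? Once 97% of that stretch lies behind, the energy has come to -38.8 kcal/mol; C4-N2 measures 1.41 Å (bond order 1.19), S5-C8 measures 1.87 Å (1.04).

From the point at 97% of that stretch the energy has 11.0 kcal/mol yet to fall to the minimum at the product end of the path. The calculation gives a reaction energy of -49.8 kcal/mol between the minima at the two ends of the path, in electronic energy at B3LYP-D3(BJ)/def2-SVP in the gas phase. B3LYP-D3(BJ)/def2-SVP puts this step's reaction energy too high: on the same geometries ωB97M-V/def2-TZVP gives -59.2 kcal/mol.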